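`C[C:9]1=[CH:2][CH:6]=[C:8](C2OCCO2)[CH2:3][CH2:7]1.[CH:11]#[CH:1]`

Two new bonds have to be made, H3-C11 and H7-C1, and two have to be broken, H3-C3 and C7-H7, in this reaction: `C[C:9]1=[CH:2][CH:6]=[C:8](C2OCCO2)[CH2:3][CH2:7]1.[CH:11]#[CH:1]>>C[c:9]1[cH:2][cH:6][c:8](C2OCCO2)[cH:3][cH:7]1.[CH2:11]=[CH2:1]`. The step drawn here, read from left to right, is a transfer of two hydrogens from a cyclohexadiene to an alkyne, drawn as one step. The cyclohexadiene on the left is a six-membered carbon ring. Its double bonds are C9-C2 and C6-C8, joined by the single bond C2-C6. C9 carries a methyl group, and C8 carries a dioxolane ring, attached through the carbon between its two oxygens. C3 and C7 are the ring's two methylene carbons, bonded to each other, with C3 next to C8 and C7 next to C9. The other molecule on the left is ethyne, with C11 and C1 joined by a triple bond and one hydrogen on each. H3 passes from C3 to C11, and H7 passes from C7 to C1. C3 and C7 each keep one hydrogen. On the right, the ring is a benzene ring, with the methyl group on C9 and the dioxolane ring on C8, opposite each other. In that ring, C3-C7, C3-C8, C7-C9 and C2-C6 gain double-bond character, while C9-C2 and C6-C8 lose some of theirs. The second product is ethene, in which C11-C1 is a double bond with two hydrogens on each carbon. All energies are electronic energies in the gas phase; each reaction energy is taken between the separate, relaxed molecules of the two sides; the two levels differ in how the energy is computed, not in the structures: the geometries are those of B3LYP-D3(BJ)/def2-SVP. At M06-2X/def2-TZVP this step's reaction energy is -47.4 kcal/mol; at ωB97M-V/def2-TZVP it is -47.6 kcal/mol; that is a shift of -0.2 kcal/mol. In this class, with 46 steps counted, the same change of level shifts the reaction energy by -0.8 kcal/mol in the median, by -1.2 kcal/mol to -0.2 kcal/mol in eight of ten; this step, one of those counted, lies at the upper end of that span. Given a further step of the class, take 0.8 kcal/mol off the value at M06-2X/def2-TZVP, and the result estimates that step's reaction energy at ωB97M-V/def2-TZVP, with a margin of 0.6 kcal/mol, that span's farthest reach from its median; such a margin covers the move from one level to the other and says nothing of the error left at the second; the margin, 0.6 kcal/mol, is more than half of the median's 0.8 kcal/mol: the rule tells which way the reaction energy shifts rather than by how much. For this step the rule yields -47.4 kcal/mol less 0.8 kcal/mol, that is -48.2 kcal/mol; at ωB97M-V/def2-TZVP the calculation gives -47.6 kcal/mol, 0.6 kcal/mol away, inside the margin; if the 0.8 kcal/mol is left out, the gap comes to 0.2 kcal/mol, which is less: this step fares better without the rule.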